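`C[S@+:8]([CH2-:2])[CH2:7][CH2:6]c1ccoc1`

Three bonds have to be made or broken, H6-C2, H6-C6 and C7-S8, in the step `C[S@+:8]([CH2-:2])[CH2:7][CH2:6]c1ccoc1>>C[S:8][CH3:2].c1cc([CH:6]=[CH2:7])co1`.

As drawn, from left to right, this step is an alpha',beta elimination of a free sulfonium ylide over five centres, the ylide carbon taking the beta hydrogen, giving an alkene and a sulfide.

The left side is one molecule, `[CH2-:2][S@@+:8](C)[CH2:7][CH2:6]c1ccoc1`, with a formal positive charge on S8 and a formal negative charge on C2. The right side is two neutral molecules: dimethyl sulfide, `C[S:8][CH3:2]`, and the vinylfuran `[CH2:7]=[CH:6]c1ccoc1`. Counted from S8 along the chain, C7 is the alpha carbon and C6 the beta carbon. H6 stands on C6, which holds one further hydrogen and the furan ring. That ring is attached through a carbon with no bond to the ring oxygen. H6-C2 is the new bond, and it turns C2 into a methyl group. H6-C6 is lost from the beta carbon. C7-S8 breaks, and C7 becomes the methylene end of the alkene. C6-C7, single on the left, rises to a double bond. H6, C2 and S8 end up in the sulfide, while C6 and C7 end up in the vinylfuran. S8 also bears a methyl group and is drawn as a stereocentre. The sulfur of the sulfide has two methyl groups and is no stereocentre.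

The two reaction energies told here are taken between the separate, relaxed molecules of the two sides, as the product side's energy less the reactant side's; the level is B3LYP-D3(BJ)/def2-SVP in the gas phase, for geometries and harmonic frequencies too; in this class one molecule becomes two; each species counts as an ideal gas at 1 atm, 298.15 K. This step's reaction energy: -34.6 kcal/mol in electronic energy, -46.9 kcal/mol in free energy; the correction is -12.3 kcal/mol. The entropy term alone comes to -11.4 kcal/mol: two molecules move and turn freely where one did, and what was vibration is now free motion; the remaining -0.9 kcal/mol of the correction comes from zero-point energy and thermal enthalpy. Taking every class together, over 8,144 computed steps in which one molecule becomes two, none larger than 24 non-hydrogen atoms, the middle one of the corrections is -15.1 kcal/mol; four in five stay between -17.1 kcal/mol and -13.3 kcal/mol; without a class to go by, the estimate is the electronic reaction energy less 15.1 kcal/mol, give or take 2.0 kcal/mol. That margin comes from the steps counted, most of which lose a small molecule, and does not hold for every class: many steps that split a molecule take off about 18 kcal/mol. Narrowed to this class (50 counted steps) the median correction is -12.9 kcal/mol and four in five fall between -13.6 kcal/mol and -11.8 kcal/mol; this step's own correction lies inside that range. Knowing the class sharpens the estimate: take 12.9 kcal/mol off the electronic reaction energy of a further step to reach the one in free energy, margin 1.1 kcal/mol (how far that range reaches from its median); it is the correction's spread that the margin measures: how accurate the reaction energy is at this level is another matter. This step by the coarser rule: -49.7 kcal/mol, against -46.9 kcal/mol from the calculation, a gap of 2.8 kcal/mol, outside that rule's margin of 2.0 kcal/mol. The class's rule on this step: -34.6 kcal/mol less 12.9 kcal/mol gives -47.5 kcal/mol, 0.6 kcal/mol from the computed -46.9 kcal/mol, inside the class's margin of 1.1 kcal/mol; of the two the class's rule lands nearer.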